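What stands at the reacting atoms of the step `[F:5][C:9][F:4].CCC(C)(C)[C:7]#[CH:3]>>CCC(C)(C)[C:7]1=[CH:3][C@:9]1([F:5])[F:4]`, which bonds are new, and what margin belongs on a further step of its class? C9 carries the two fluorine atoms F5 and F4 and no other group: it is the carbene carbon of difluorocarbene, `[F:5][C:9][F:4]`. C3 and C7 are the two carbons of the triple bond in the alkyne `[CH:3]#[C:7]C(C)(C)CC`. C3 is the terminal one and bears a single hydrogen. C7 bears a branched group of five carbons, whose attached carbon carries two methyl groups and an ethyl group. The step drawn here, read from left to right, is an addition of a singlet carbene to an alkyne (a cyclopropene forms). On the right stands one molecule, `CCC(C)(C)[C:7]1=[CH:3][C:9]1([F:5])[F:4]`, with a ring of three carbon atoms. The new bonds are C9-C3 and C9-C7, and the drawing shows no bond gone. C3-C7, a triple bond on the left, is a double bond on the right, and it is the third side of the ring. C9 has four bonds on this side, two of them to F5 and F4, and bears no hydrogen. The hydrogen on C3 and the branched group on C7 now stand on the two doubly bonded ring carbons. Electronic energies in the gas phase are used throughout; the two levels differ in how the energy is computed, not in the structures: the geometries are those of B3LYP-D3(BJ)/def2-SVP; each reaction energy is taken between the separate, relaxed molecules of the two sides. For this step the calculation gives a reaction energy of -58.4 kcal/mol at B3LYP-D3(BJ)/def2-SVP and of -51.2 kcal/mol at ωB97M-V/def2-TZVP; the shift is +7.2 kcal/mol. Over 239 counted steps of this class, the shift has a median of +6.1 kcal/mol, eight of ten from +5.0 kcal/mol to +7.3 kcal/mol; this step is among those counted and lies inside that span. For a further step in this class, add 6.1 kcal/mol to the value at B3LYP-D3(BJ)/def2-SVP, and the result estimates that step's reaction energy at ωB97M-V/def2-TZVP, with a margin of 1.2 kcal/mol, as far as that span reaches from the median; such a margin covers the move from one level to the other and says nothing of the error left at the second. For this step the rule yields -58.4 kcal/mol plus 6.1 kcal/mol, that is -52.3 kcal/mol; at ωB97M-V/def2-TZVP the calculation gives -51.2 kcal/mol; the difference, 1.1 kcal/mol, is inside the margin.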